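The nitrile oxide `N#C[C:7]#[N+:9][O-:6]` has a cyano group on its carbon end, C7. This carbon is triply bonded to N9, and N9 carries the terminal oxygen O6, drawn with a negative formal charge beside the positive charge on N9. The alkene partner `CC(=O)O[CH:3]=[C:5](C)C` has its double bond between C3 and C5. C3 bears a hydrogen and the acetate oxygen, while C5 bears two methyl groups and no hydrogen. Either end of the nitrile oxide can join either end of the double bond, so the same two molecules face a fork. Both branches close a five-membered ring of C3, C5, C7, N9 and O6, in which C5-C3 drops to a single bond and C7-N9 drops to a double bond.

The branches differ in which atoms are joined. On the methyl-bearing carbon at carbon path, C7-C5 and O6-C3 form and give `CC(=O)O[C@H:3]1[O:6][N:9]=[C:7](C#N)[C:5]1(C)C`, where C5 is bonded to C7 and C3 carries two oxygens. On the methyl-bearing carbon at oxygen path, C7-C3 and O6-C5 form and give `CC(=O)O[C@H:3]1[C:7](C#N)=[N:9][O:6][C:5]1(C)C`, where C5 is bonded to O6 and C3 is bonded to C7 and the acetate oxygen.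

From the structures alone, two arguments would pull in opposite directions. The forecaster reasoned that the cyano group would make the nitrile oxide strongly electrophilic. It reasoned that the largest donor character of the alkene should sit on C5, enriched by the two methyl groups, though it was probably mistaken to credit the methyls, which push π density toward C3 while the acetate oxygen pushes it toward C5. On electronics alone, the path joining C7 to C5 would look attractive. Against this, the forecaster argued that the bond from C7 would be the shorter and tighter contact at the transition state. Placing that contact on C5 would force the cyano-bearing C7 into the two methyl groups. The small oxygen O6 should form the looser contact and should tolerate a quaternary carbon far better. The acetate was thought to be only a moderate donor. The forecaster judged that the electronic pull would shrink the gap between the two paths but would leave their order intact. The forecaster expected that the path with C7 on C3 and O6 on C5 would have the lower barrier.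

What follows is electronic energy at ωB97M-V/def2-TZVP on geometries from B3LYP-D3(BJ)/def2-SVP in the gas phase wherever nothing else is named, with each barrier counted from the separated molecules. The blind forecast that the methyl-bearing carbon at oxygen path would have the lower barrier does not hold: the barrier in electronic energy above the separated molecules at ωB97M-V/def2-TZVP//B3LYP-D3(BJ)/def2-SVP in the gas phase on the methyl-bearing carbon at carbon path, 13.4 kcal/mol, and that on the methyl-bearing carbon at oxygen path, 14.1 kcal/mol, are about the same.

Both saddle points share one shape: the reacting atoms form a ring of five atoms. By bond order is meant the Wiberg bond order in the IAO basis, by charge the IAO charge, at B3LYP-D3(BJ)/def2-SVP. Each path has two new bonds to follow. C7-C5 has made 28% of its change in bond order at the transition state of the methyl-bearing carbon at carbon path, and O6-C3 has made 19% of its change in bond order. In the rival saddle point, C7-C3 has made 28% of its change in bond order at the transition state of the methyl-bearing carbon at oxygen path, and O6-C5 has made 20% of its change in bond order. The transition state is early in both paths.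

Next come the charges. The two paths are about the same in the charge on C7 and the charge on O6, all at the transition state. The alkene carbons are the remaining pair of atoms to read. They carry 0.00 e on C5 at the transition state of the methyl-bearing carbon at carbon path and 0.07 e on C3. Their counterparts carry 0.02 e on C3 at the transition state of the methyl-bearing carbon at oxygen path and 0.06 e on C5.

That leaves the two barriers side by side. The barrier in electronic energy above the separated molecules at ωB97M-V/def2-TZVP//B3LYP-D3(BJ)/def2-SVP in the gas phase of the methyl-bearing carbon at oxygen path and that of the methyl-bearing carbon at carbon path lie 0.7 kcal/mol apart, which counts as about the same. The methyl-bearing carbon at carbon path and the methyl-bearing carbon at oxygen path lie too close to name a winner. Beyond the saddle points lie the two closed rings, and the reaction energy in electronic energy between the separate, relaxed molecules of the two sides at ωB97M-V/def2-TZVP//B3LYP-D3(BJ)/def2-SVP in the gas phase on the methyl-bearing carbon at carbon path, -56.1 kcal/mol, is lower than that on the methyl-bearing carbon at oxygen path, -55.0 kcal/mol. Finally, the barrier in electronic energy above the separated molecules at B3LYP-D3(BJ)/def2-SVP in the gas phase on the methyl-bearing carbon at carbon path, 9.5 kcal/mol, and that on the methyl-bearing carbon at oxygen path, 10.2 kcal/mol, are about the same.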